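The ring of atoms in which the bonds change, at the saddle point of `CC1(O)[CH2:4][CH:3]1[OH:7].C[CH:6]=[CH2:5]>>CC(O)([CH2:4][CH:6](C)[CH3:5])[CH:3]=[O:7]`, has six members: O7, H7, C5, C6, C4 and C3. In this step, as in every member of its class, a carbon-carbon bond forms, a carbon-hydrogen bond forms, a carbon-carbon bond breaks, a hydrogen-oxygen bond breaks, a carbon-oxygen single bond becomes a double bond and a carbon-carbon double bond becomes a single bond; the members are steps that start from two molecules, all from a public data set and recomputed here. For the class it counts which bonds change and which of them share an atom, nothing else in the molecules; no member has more than 10 non-hydrogen atoms.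

Now the drawing itself. The diol `CC1(O)[CH2:4][CH:3]1[OH:7]` is a cyclopropane with three ring atoms. C3 bears one hydrogen and the hydroxyl group O7-H7. C4 is a methylene. The third ring atom, unlabelled, bears a methyl group and a second hydroxyl group. The alkene `[CH2:5]=[CH:6]C` is propene: C5 is its methylene end, and C6 bears one hydrogen and the methyl group.

O7-H7 breaks, and C5-H7 forms at the methylene end of propene. C4-C3 breaks, which opens the three-membered ring, and C6-C4 forms at the alkene carbon that bears the methyl group. C3-O7 rises to a double bond, and C6-C5 drops to a single bond. The product `C[CH:6]([CH3:5])[CH2:4]C(C)(O)[CH:3]=[O:7]` has no ring: C3 is an aldehyde carbon, C4 is a methylene between the unlabelled carbon and C6, and C6 is a carbon with two methyl groups, one of them C5 with the former H7 as its third hydrogen.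

B3LYP-D3(BJ)/def2-SVP, gas phase, for energies, geometries and harmonic frequencies alike; in this class two molecules meet at the saddle point, and both barriers count from the separated molecules. At absolute zero the vibrations still hold energy, the zero-point energy; its change up to the saddle point corrects the electronic barrier. This step's barrier is 34.4 kcal/mol in electronic energy and 32.7 kcal/mol with zero-point energy: a correction of -1.7 kcal/mol. 67 steps counted for the class: a median correction of -2.2 kcal/mol, four in five between -3.3 kcal/mol and -1.3 kcal/mol; this step's correction lies inside that range. An estimate for a further step of the class: its electronic barrier with 2.2 kcal/mol taken off, give or take 1.1 kcal/mol; at least four counted steps in five bear that out. Here: 32.2 kcal/mol with the median correction, 32.7 kcal/mol by the calculation: 0.5 kcal/mol apart, inside the margin. On the same geometries the more reliable ωB97M-V/def2-TZVP gives this step an electronic barrier of 43.7 kcal/mol.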